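Let us put the step on the board: `CCO[C:8](=[O:7])[C@H:4](C)[Si:2](C)(C)C>>CCO/[C:8]([O:7][Si:2](C)(C)C)=[CH:4]/C`. On seeing these two structures, the forecaster pictured silicon bonded to C4 and O7 at once.

The step drawn here, read from left to right, is a 1,3-shift of a silyl group from carbon to oxygen.

Let us read the left side together. C4 carries a methyl group, a hydrogen, the trimethylsilyl group and C8. C8 carries the ethoxy group and a double bond to O7. On the right side the trimethylsilyl group stands on O7, and C4 and C8 share a double bond. So Si2-O7 forms and Si2-C4 breaks. C4-C8 rises to a double bond, and C8-O7 drops to a single bond. The ethoxy group stays on C8 throughout, and the methyl group stays on C4. Silicon carries three methyl groups on both sides.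

Let us follow the forecast through before we look at any number. The forecaster reasoned that the alkoxy oxygen already donated into the ester carbonyl. It thought that O7 would be a reasonable but unexceptional nucleophile toward silicon. The forecaster expected the methyl on C4 and the three methyls on silicon to add some cost to the cyclic arrangement. From these points the forecaster inferred a figure for the barrier. For the transition state, the forecaster expected Si2-C4 to be stretched but unbroken, since silicon should expand its coordination and tolerate partial bonding to both ends. It reasoned that Si2-O7 would already be fairly short, since oxygen should coordinate well to silicon. The forecaster judged that the transition state would be central, since both bonds should have come about equally far and the structure should be geometrically constrained.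

Now we turn to the calculation, and we keep the same order of questions. What follows is electronic energy at ωB97M-V/def2-TZVP on geometries from B3LYP-D3(BJ)/def2-SVP in the gas phase wherever nothing else is named, with each barrier counted from the reactant at its lowest located minimum. We begin with the balance between the two sides, where the calculation has a reaction energy of 1.9 kcal/mol in electronic energy between the separate, relaxed molecules of the two sides at ωB97M-V/def2-TZVP//B3LYP-D3(BJ)/def2-SVP in the gas phase. How many stages does the path have? The path runs in one stage. How high is the saddle point? On the geometries optimised at B3LYP-D3(BJ)/def2-SVP, the saddle point's and those of the minima on both sides, the barrier in electronic energy above the reactant at its lowest located minimum in the gas phase comes to 43.0 kcal/mol at B3LYP-D3(BJ)/def2-SVP, 41.2 kcal/mol at B3LYP-D3(BJ)/def2-TZVP, 43.1 kcal/mol at M06-2X/6-311+G(d,p), 42.1 kcal/mol at PBE0-D3(BJ)/def2-SVP and 39.5 kcal/mol at ωB97M-V/def2-TZVP. As for the climb itself, the blind forecast of 29.0 kcal/mol for the barrier in electronic energy above the reactant at its lowest located minimum at ωB97M-V/def2-TZVP//B3LYP-D3(BJ)/def2-SVP in the gas phase lies 10.5 kcal/mol under the calculated value.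

Now we take the bond that breaks. The reactant end of the path has Si2-C4 measuring 1.93 Å at the reactant end of the path. The transition state has Si2-C4 measuring 2.38 Å at the transition state. The forecast of 2.30 Å for Si2-C4 is 0.08 Å shorter than the calculated value and counts as a hit.

Then we take the bond that forms. The product end of the path has Si2-O7 measuring 1.71 Å at the product end of the path. In the optimised transition state we find Si2-O7 measuring 1.96 Å at the transition state. The forecast of 2.05 Å for Si2-O7 is 0.09 Å longer than the calculated value and counts as a hit.

Next we need one definition on the board. By bond order is meant the Wiberg bond order in the IAO basis, by charge the IAO charge, at B3LYP-D3(BJ)/def2-SVP. Then we ask how the charges stand at silicon and oxygen. The reactant end of the path carries Si2 with a charge of 1.11 e at the reactant end of the path and O7 with a charge of -0.48 e. The transition state carries Si2 with a charge of 1.20 e at the transition state and O7 with a charge of -0.55 e.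

Now the bonding itself. The transition state holds a bond order of 0.41 for Si2-O7 and a bond order of 0.33 for Si2-C4. At the same transition state we find a bond order of 1.29 for C4-C8 and a bond order of 1.27 for C8-O7. Let us take the two drawn bonds in turn. Si2-O7 has made 54% of its change in bond order. Si2-C4 has made 60% of its change in bond order. On average the two forming and breaking bonds stand at 57% of their change in bond order, and the calculation adds a synchronicity of 0.95 at the transition state. Where does that leave the look of the transition state? The blind forecast that the transition state would be central holds: the transition state is central.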